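`CC(=O)/[CH:6]=[N+:1](/C)[O-:7].FC(F)(F)[C:9]#[CH:4]>>CC(=O)[C@@H:6]1[N:1](C)[O:7][CH:4]=[C:9]1C(F)(F)F`

`C/[N+:1]([O-:7])=[CH:6]/C1CC1.FC(F)(F)[C:9]#[CH:4]>>C[N:1]1[O:7][CH:4]=[C:9](C(F)(F)F)[C@H:6]1C1CC1`

Taken from left to right as drawn, the one reaction is a 1,3-dipolar cycloaddition of a nitrone to an alkyne and so is the other.

Both reactions have the same alkyne on the left-hand side, with a trifluoromethyl group on C9 and a hydrogen on C4. Its partner in both is a nitrone with a methyl group on N1, a formal positive charge on N1, a formal negative charge on O7 and a double bond between C6 and N1. Each right-hand side is a single neutral molecule, built on a five-membered ring of C6, N1, O7, C4 and C9. Two bonds are new on the right-hand side of both reactions: C6-C9 and O7-C4. C6-N1 drops to a single bond. C9-C4, a triple bond on the left-hand side, is a double bond on the right-hand side. The one group that is changed is the substituent on C6. In the acetyl member it is an acetyl group, joined to C6 through its carbonyl carbon; in the cyclopropyl member it is a cyclopropyl group, joined through a ring carbon. On each side of both reactions this group sits directly on C6, an atom whose bonds change.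

A reaction energy is, for both members, the difference between the separate, relaxed molecules of the two sides, left-hand side subtracted from right-hand side; what is compared throughout is the electronic reaction energy in the gas phase; reactants and products keep the structures optimised at B3LYP-D3(BJ)/def2-SVP, at whichever level their energy is computed; lower means more negative or less positive, and a lower member is named only where the two differ by more than 1.0 kcal/mol.

Taken at B3LYP/def2-SVP, the reaction energy is -47.8 kcal/mol in the acetyl member's case and -51.1 kcal/mol in the cyclopropyl member's; the cyclopropyl member's reaction energy is the lower of the two, by 3.3 kcal/mol.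

For the reaction energy at B3LYP-D3(BJ)/def2-SVP the calculation returns -54.7 kcal/mol for the acetyl member and -58.4 kcal/mol for the cyclopropyl member: a difference of 3.7 kcal/mol, and the cyclopropyl member lies lower.

The cyclopropyl member's reaction energy less the acetyl member's equals the energy of an exchange on paper, in which the cyclopropyl member's reaction runs forwards and the acetyl member's backwards.

Between B3LYP/def2-SVP and B3LYP-D3(BJ)/def2-SVP the shifts in reaction energy are -6.9 kcal/mol for the acetyl member, -7.3 kcal/mol for the cyclopropyl member; with its sign, the difference is -3.3 kcal/mol before and -3.7 kcal/mol after the change, 0.4 kcal/mol apart.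

For this class the count runs over 301 pairs, which draw on 307 reactions: the median shift of a reaction energy is 6.6 kcal/mol in size, the median change of a difference 0.6 kcal/mol; eight in ten differences change by 1.3 kcal/mol or less; for the 211 pairs that can be ranked at B3LYP/def2-SVP, the ranking at B3LYP-D3(BJ)/def2-SVP is the same in 178, reversed in none and too close to call in 33; this pair was itself counted.

For one more pair from the class, no correction is applied: the difference at B3LYP/def2-SVP is taken over at B3LYP-D3(BJ)/def2-SVP, and eight times out of ten that misses by 1.3 kcal/mol or less; of the 211 ranked pairs the ranking survives in 178; single reaction energies are shifted at least twice as much, 6.6 kcal/mol against 0.6 kcal/mol in the median; the 1.3 kcal/mol reflects how the differences scatter, not how accurate either level is.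

This pair's own difference changes by 0.4 kcal/mol between the two settings, within the rule's 1.3 kcal/mol; the ranking is the same both times: the cyclopropyl member lies lower at B3LYP/def2-SVP and at B3LYP-D3(BJ)/def2-SVP.

How often such an estimate holds was counted on some computed cases of the class; for further cases it may hold less often.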